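`CC[C:6]#[N+:3][O-:1].C[C:7](C)=[S:2]`

The ring to watch has five atoms, O1, N3, C6, S2 and C7, and before anything is claimed about it the drawing must be read: `CC[C:6]#[N+:3][O-:1].C[C:7](C)=[S:2]>>CC[C:6]1=[N:3][O:1][C:7](C)(C)[S:2]1`. As drawn, from left to right, this step is a 1,3-dipolar cycloaddition of a nitrile oxide to a thiocarbonyl group. Partner A is `CC[C:6]#[N+:3][O-:1]`, which bears O1, N3 and C6, and partner B is `C[C:7](C)=[S:2]`, which bears S2 and C7.

What does the drawing itself commit us to? Two bonds form, C6-S2 and O1-C7, and they close the ring. S2-C7 drops to a single bond. C6-N3 is drawn triple on the left and double on the right. Which groups sit on the reacting atoms? C6 carries an ethyl group and C7 two methyl groups, while the formal charges stand on two other ring atoms, negative on O1 and positive on N3. That is all the structures give. They leave open whether an intermediate lies on the way, how far each bond has come at the saddle point, which partner gives electrons, and what the step costs. Each of these has to be asked separately.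

Is there an intermediate? The path runs in one stage.

What does the saddle point look like, then? The optimised structure has a single imaginary frequency of 295i cm-1. Its ring shows C6-S2 at 2.48 Å and O1-C7 at 2.30 Å at the transition state. The finished ring has C6-S2 at 1.78 Å at the product end of the path and O1-C7 at 1.44 Å.

Lengths alone leave progress unsettled, and a second measure is needed. By bond order is meant the Wiberg bond order in the IAO basis, by charge the IAO charge, at B3LYP-D3(BJ)/def2-SVP. The bond order of C6-S2 at the transition state, 0.26, and that of O1-C7, 0.22, are about the same. C6-S2 has covered 25% of the way to its product bond order at the transition state, and O1-C7 has covered 23% of the way to its product bond order. Is one new bond further along than the other? At the transition state, C6-S2 and O1-C7 are about equally far along.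

And the bonds present from the start? The transition state has a bond order of 2.18 for C6-N3 at the transition state, a bond order of 1.58 for S2-C7 and a bond order of 1.38 for N3-O1. Where does this point lie between the two ends? On average the two forming bonds stand at 24% of their change in bond order, and this is an early transition state.

Which partner gives electrons? The orbitals come in here: the gap from the HOMO of partner A to the LUMO of partner B at B3LYP-D3(BJ)/def2-SVP, 4.9 eV, is smaller than the gap from the HOMO of partner B to the LUMO of partner A at B3LYP-D3(BJ)/def2-SVP, 6.4 eV. The charges at the saddle point speak as well: partner A has given up 0.04 e of charge at the transition state, and partner B has taken up 0.04 e of charge at the transition state.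

How high is the climb? What follows is electronic energy at ωB97M-V/def2-TZVP on geometries from B3LYP-D3(BJ)/def2-SVP in the gas phase, with each barrier counted from the separated molecules, wherever nothing else is named. The calculation finds a barrier of 3.3 kcal/mol in electronic energy above the separated molecules at ωB97M-V/def2-TZVP//B3LYP-D3(BJ)/def2-SVP in the gas phase.

Where does the step end? It ends at a reaction energy of -47.9 kcal/mol in electronic energy between the separate, relaxed molecules of the two sides at ωB97M-V/def2-TZVP//B3LYP-D3(BJ)/def2-SVP in the gas phase.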